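`CCCC1([S@H+:5][Si-:2](C)C)CC1`

Look at the middle of the structure on the left, class. Sulfur S5 carries a hydrogen, H5, and is bonded to a carbon of a three-membered ring, and that ring carbon also bears a propyl chain. Silicon Si2 is bonded to S5 and carries two methyl groups. As drawn, S5 has the formal plus charge and Si2 the formal minus charge.

Here is the step as drawn: `CCCC1([S@H+:5][Si-:2](C)C)CC1>>CCCC1([S:5][SiH:2](C)C)CC1`. As drawn, from left to right, this step is a shift of a hydrogen from sulfur to silicon in the Lewis adduct of a silylene with a single thiol molecule, the second half of the insertion into the S-H bond, computed in the gas phase.

What has to change? You can read that off the two sides: the Si2-H5 bond forms and the S5-H5 bond breaks. On the right the formal charges are gone, and sulfur and silicon are still joined. So one atom, H5, crosses between two neighbours. Where does it stand at the saddle point? How far has each bond come there? What becomes of the charges on the two heavy atoms?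

Take the distances. The reactant structure has an S5-H5 distance of 1.35 Å at the reactant end of the path. The optimised saddle point has 1.69 Å for Si2-H5 and 1.61 Å for S5-H5 at the transition state. At the other end of the path you find an Si2-H5 distance of 1.50 Å at the product end of the path.

How far has each bond come, then? By bond order is meant the Wiberg bond order in the IAO basis, by charge the IAO charge, at B3LYP-D3(BJ)/def2-SVP. Si2-H5 has made 56% of its change in bond order at the transition state, and S5-H5 has made 55% of its change in bond order. At the transition state, Si2-H5 and S5-H5 are about equally far along, with a synchronicity of 0.99 at the transition state. And the bond between the two heavy atoms, drawn single on both sides? For that bond the calculation has a bond order of 0.66 for Si2-S5 at the transition state.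

Where does this point lie between reactant and product? The transition state is central, and the path runs in one stage.

Now the charges, each atom in turn. Silicon carries a charge of 0.28 e on Si2 at the reactant end of the path, and the saddle point puts a charge of 0.52 e on Si2 at the transition state. For sulfur, you read a charge of 0.17 e on S5 at the reactant end of the path, and then a charge of -0.08 e on S5 at the transition state.

How high is the climb? Unless the sentence names something else, read every energy as electronic energy at ωB97M-V/def2-TZVP on geometries from B3LYP-D3(BJ)/def2-SVP in the gas phase and every barrier as measured from the minimum at the reactant end of the path. The calculation gives a barrier of 12.0 kcal/mol above the minimum at the reactant end of the path, in electronic energy at ωB97M-V/def2-TZVP//B3LYP-D3(BJ)/def2-SVP in the gas phase.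

And where does the step end? Computed for the full crossing, you have a -57.6 kcal/mol reaction energy between the minima at the two ends of the path, in electronic energy at ωB97M-V/def2-TZVP//B3LYP-D3(BJ)/def2-SVP in the gas phase.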